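The forecaster's first thought, on seeing `C=C1N(C)[C@@:3]2(C)[CH-:5][N@@H+:4]12` next to `C=C1N(C)[C:3](C)=[CH:5][NH:4]1`, would be that a three-membered ring is about to open. Let us draw what is there. C3, C5 and N4 make up that small ring, and it is fused to a four-membered ring that holds both nitrogens. C5 is drawn with a negative formal charge, N4 with a positive one and a hydrogen. C3 bears a methyl group and is bonded to the methylated ring nitrogen. In the product both formal charges are gone. N4-C3 breaks, and C3-C5 rises to a double bond.

Now the reasoning from the structures alone. The forecaster reasoned that the lone pair on C5 would flow into the bond to C3 while the electrons of the breaking bond would settle on N4. The forecaster argued that opening the small ring, cancelling two formal charges and making a new conjugated pi bond should all push the same way. It reasoned that the electron source was already in place, so that the framework would need scant reorganisation before the stretch begins. The forecaster thought that the methyl group and the neighbouring nitrogen would help C3 carry any positive character on the way. The forecaster concluded that the climb should be small and that the saddle point should still look like the starting ring.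

We turn to the geometry, and there is one bond to watch. The calculation starts with N4-C3 measuring 1.50 Å at the reactant end of the path, and at the saddle point it gives N4-C3 measuring 1.78 Å at the transition state. For the electronic side we need a convention: by bond order is meant the Wiberg bond order in the IAO basis, by charge the IAO charge, at B3LYP-D3(BJ)/def2-SVP. The calculation then gives an N4-C3 bond order of 0.58 at the transition state, beside a C3-C5 bond order of 1.27 and an N4-C5 bond order of 0.90. As a measure of progress, N4-C3 stands at 34% of its change in bond order. On the nitrogen the calculation gives a charge of -0.16 e on N4 at the reactant end of the path and then a charge of -0.22 e on N4 at the transition state. As for the course of events, along the path the bonds change in one stage.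

How high is the climb, and where does the path end? A word on the energies: what follows is electronic energy at M06-2X/def2-TZVP on geometries from B3LYP-D3(BJ)/def2-SVP in the gas phase wherever nothing else is named, with each barrier counted from the minimum at the reactant end of the path. The calculation gives a barrier of 11.3 kcal/mol in electronic energy above the minimum at the reactant end of the path at M06-2X/def2-TZVP//B3LYP-D3(BJ)/def2-SVP in the gas phase. For the whole step it gives a reaction energy of -89.2 kcal/mol in electronic energy between the minima at the two ends of the path at M06-2X/def2-TZVP//B3LYP-D3(BJ)/def2-SVP in the gas phase.

We go through the items one at a time. On the barrier: the blind forecast of 6.0 kcal/mol for the barrier in electronic energy above the minimum at the reactant end of the path at M06-2X/def2-TZVP//B3LYP-D3(BJ)/def2-SVP in the gas phase came out 5.3 kcal/mol too low. On the length of the breaking bond: the blind forecast of 1.92 Å for N4-C3 at the transition state came out 0.14 Å too long, which counts as a hit. On the position of the saddle point along the path: the blind forecast that the transition state would be early holds: this is an early transition state.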